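In `CC(=O)[N-:8][N+:6](C)=[CH2:1].CO/[CH:4]=[CH:3]/C>>CO[C@H:4]1[N:8](C(C)=O)[N:6](C)[CH2:1][C@@H:3]1C`, C1-C3 and N8-C4 have to be made and no bond has to be broken outright: C1-N6 drops to a single bond, and C3-C4 drops to a single bond. The step drawn here, read from left to right, is a 1,3-dipolar cycloaddition of an azomethine imine to an alkene.

The reacting unit of the azomethine imine is the chain of C1, N6 and N8. C1 is a methylene end, double-bonded to N6 and bearing two hydrogens. N6, the middle atom of the chain, bears a methyl group and the formal positive charge. N8, the other end, is single-bonded to N6, bears the formal negative charge and carries an acetyl group through its carbonyl carbon. The molecule as a whole is neutral.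

The alkene has one hydrogen on each of C3 and C4. C4 bears a methoxy group through its oxygen, C3 bears a methyl group, and these two groups are drawn trans to each other. The pairing of atoms is set by the bonds named above: the methylene end C1 joins the methyl-bearing C3, and N8 joins the methoxy-bearing C4.

The new bonds close a five-membered ring of C1, C3, C4, N8 and N6, in which the two nitrogens are neighbours. C4 now bears the methoxy group, a hydrogen and N8; C3 bears the methyl group, a hydrogen and C1. The formal charges are gone, and C3 and C4 are stereocentres, each drawn with a defined configuration.

Gas phase, electronic energies, barriers from the separated molecules; the geometries come from B3LYP-D3(BJ)/def2-SVP. This step's numbers are for its endo transition state. Endo and exo go by the alkene's methyl group here, and not by its ether group. Between B3LYP/def2-SVP and B3LYP-D3(BJ)/def2-SVP this step's barrier moves by -9.9 kcal/mol: from 17.0 kcal/mol to 7.1 kcal/mol. Of its class 95 steps are computed alike: for them that move has a median of -9.6 kcal/mol, and eight of ten lie between -10.3 kcal/mol and -8.2 kcal/mol: this step lies inside that span. For a next step of this class computed alike: add the class's median to the barrier at B3LYP/def2-SVP and allow for 1.4 kcal/mol: in eight of ten or more of these steps the sum lay that near the barrier at B3LYP-D3(BJ)/def2-SVP. This step's own sum, 7.4 kcal/mol, misses its barrier at B3LYP-D3(BJ)/def2-SVP by 0.3 kcal/mol: within the allowance; without the median added the miss is 9.9 kcal/mol; this step is one of the 95 steps counted.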